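`O[c:2]1[cH:5][cH:6]c[nH:7]1`

Let us start from what is drawn. Both reactants are five-membered rings with one ring nitrogen, N7, and the carbon next to it, C2, bears the only group that differs: hydroxy in `O[c:2]1[cH:5][cH:6]c[nH:7]1`, methyl in `C[c:2]1[cH:5][cH:6]c[nH:7]1`. The event itself is a hydrogen shift between neighbours in the ring. C6-H6 breaks and C5-H6 forms, and H6, C5 and C6 make up a ring of three atoms at the transition state. C2 has no bond to H6 on either side of the arrow, but it is bonded directly to C5, and in the product as drawn, `O[C+:2]1[CH2:5][C-:6]=C[NH:7]1`, it carries the formal positive charge, with the formal negative charge on C6.

What would we expect from that alone? The forecaster reasoned that positive character should already be developing at C2 on the way up. It reasoned that the oxygen lone pair of the hydroxy group would stabilise such a centre directly, whereas the methyl group would offer only weak help. It assumed that both groups would perturb the starting ring alike, so that the difference should appear at the transition state. The forecaster concluded that the hydroxy member should have the clearly easier climb, and that the gap would reflect only a partial share of the product's charge.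

Now we need energies, and the convention is this: barriers are counted from the minimum at the reactant end of the path; unless something else is named they are given in electronic energy, in the gas phase, at ωB97M-V/def2-TZVP//B3LYP-D3(BJ)/def2-SVP. At this level of theory the barrier of the hydroxy member and that of the methyl member lie 0.9 kcal/mol apart, which counts as about the same. On the order of the two barriers: the forecast that the hydroxy member would have the lower barrier does not hold: the barrier for the methyl member, 82.8 kcal/mol, and that for the hydroxy member, 81.9 kcal/mol, are about the same. On the size of the gap: the forecast of 5.0 kcal/mol for the gap by which the hydroxy member would lie below the other came out 4.1 kcal/mol too large.

Next we turn to the two transition states; the bond orders are of Wiberg's kind, in the IAO basis and the charges are IAO charges, at B3LYP-D3(BJ)/def2-SVP. The calculation finds that the transition state is late in both members. Going through the shifting hydrogen and its two carbons, the two members are about the same in the mean share of their change in bond order that the two forming and breaking bonds have made, the charge on H6, the charge on C6 and the synchronicity, all at the transition state. C5 is the reacting atom bonded to C2, and we ask about it separately. There the calculation finds that the charge on C5 at the transition state of the hydroxy member, -0.30 e, is more negative than that at the transition state of the methyl member, -0.25 e. Finally we ask where each step ends, and at this level the reaction energy in electronic energy between the minima at the two ends of the path at ωB97M-V/def2-TZVP//B3LYP-D3(BJ)/def2-SVP in the gas phase for the methyl member, 74.6 kcal/mol, is higher than that for the hydroxy member, 68.9 kcal/mol.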